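Notes to self, starting from what the drawings show. In the sulfide `C=C[S:2]C`, S2 carries two carbon groups: a methyl group and a vinyl group, with one of the alkene carbons bonded directly to S2. In the peracid `C[C:5](=[O:6])[O:9][OH:1]`, O1 is the end of a peroxy chain: it bears H1 and is bonded to O9. O9 in turn sits on the carbonyl carbon C5, which also carries a methyl group and the double-bonded oxygen O6. Drawn as a whole, the reaction is `C=C[S:2]C.C[C:5](=[O:6])[O:9][OH:1]>>C=C[S@:2](C)=[O:1].C[C:5]([OH:6])=[O:9]`. As drawn, from left to right, this step is an oxidation of a sulfide or thiophene at sulfur by a peracid.

Two bonds form, two break and two change order. The sulfide brings a single reacting atom, S2; the other five reacting atoms all belong to the peracid, namely O1, O9, C5, O6 and H1. S2-O1 forms, and O1 leaves the peracid behind: O1-O9 breaks and O1-H1 breaks. H1 moves over to the carbonyl oxygen, where H1-O6 forms. On the carbon side, C5-O6 drops to a single bond and O9-C5 rises to a double bond. The vinyl group and both methyl groups stay as drawn and appear nowhere in the list of changing bonds. What is new in the sulfur product is the oxygen on S2, drawn with a double bond, and a defined configuration at S2, which now bears three groups. The peracid ends up as acetic acid.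

Gas phase, electronic energies, barriers from the separated molecules; the geometries come from B3LYP-D3(BJ)/def2-SVP. At M06-2X/def2-TZVP this step's barrier is 21.3 kcal/mol, at ωB97M-V/def2-TZVP 18.5 kcal/mol: a move by -2.8 kcal/mol. In its class, 56 steps computed alike, the same change comes to -3.1 kcal/mol in the median and to between -3.6 kcal/mol and -2.9 kcal/mol in eight of ten: this step lies over the upper end of that span. A next step of this class computed alike: its barrier at M06-2X/def2-TZVP plus the class's median, give or take 0.5 kcal/mol, is what to expect at ωB97M-V/def2-TZVP: it held in eight of ten or more of these steps. For this step the sum is 18.2 kcal/mol and the barrier at ωB97M-V/def2-TZVP 18.5 kcal/mol: 0.3 kcal/mol apart, within the allowance.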